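How do we get from one side to the other in `C[O:4][C:2]CC(F)F.C[SiH:9](C)C>>C[O:4][C@H:2](CC(F)F)[Si:9](C)(C)C`?

Two bonds have to be made, C2-Si9 and C2-H9, and one has to be broken, Si9-H9. As drawn, from left to right, this step is an insertion of a singlet carbene into the Si-H bond of a hydrosilane. Take the left side molecule by molecule. The carbene is `C[O:4][C:2]CC(F)F`: its reacting atom is C2, which carries two substituents, a methoxy group attached through O4 and a methylene group that leads on to a difluoromethyl end. The hydrosilane is `C[SiH:9](C)C`, trimethylsilane, and its one hydrogen, H9, is attached to Si9. The right side is a single molecule, `C[O:4][C@H:2](CC(F)F)[Si:9](C)(C)C`, in which the carbon of the former carbene bears both the silicon and the hydrogen. Si9 is four-coordinate on both sides, with C2 in the place of H9. C2 is two-coordinate on the left and four-coordinate on the right. Its four substituents on the right all differ, and the drawing gives it one definite configuration, a stereocentre in a single enantiomer.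

For both reaction energies the reactant side's energy is taken off the product side's: a difference between the separate, relaxed molecules of the two sides; the level is B3LYP-D3(BJ)/def2-SVP in the gas phase, for geometries and harmonic frequencies too; in this class two molecules become one; each species counts as an ideal gas at 1 atm, 298.15 K. This step's reaction energy is -71.6 kcal/mol in electronic energy and -54.7 kcal/mol in free energy: a correction of +16.9 kcal/mol. Two molecules end as one, so free motion has turned into vibration: the entropy term alone comes to +12.6 kcal/mol; beside the entropy term stands +4.3 kcal/mol of zero-point energy and thermal enthalpy. Over 22,021 computed steps of every class in which two molecules become one (up to 28 non-hydrogen atoms), the corrections centre on a median of +18.1 kcal/mol, with four in five between +16.1 kcal/mol and +19.7 kcal/mol; for a similar step of a class not counted here: add 18.1 kcal/mol to its electronic reaction energy; margin 2.0 kcal/mol. That margin comes from the classes counted, most of them cycloadditions, and does not hold for every class: many steps that join two molecules add only about 15 kcal/mol. Narrowed to this class (39 counted steps) the median correction is +16.8 kcal/mol and four in five fall between +15.1 kcal/mol and +18.3 kcal/mol; this step's own correction lies inside that range. The class's rule gives a further step's reaction energy in free energy as its electronic reaction energy plus 16.8 kcal/mol, give or take 1.7 kcal/mol, as far as that range reaches from the median; neither margin says how accurate a reaction energy is at this level: each measures the spread of the correction. For this step the count of molecules alone leads to -53.5 kcal/mol, the calculation to -54.7 kcal/mol: a gap of 1.2 kcal/mol, inside the count's margin of 2.0 kcal/mol. With the class known, -71.6 kcal/mol plus 16.8 kcal/mol comes to -54.8 kcal/mol, which leaves 0.1 kcal/mol to the computed -54.7 kcal/mol, inside the class's margin of 1.7 kcal/mol; on this step the class's rule is the closer of the two.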